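`O=C(C(F)(F)F)[C:7]1=[CH:5][C@H:11]2[CH:3]=[CH:9][C@@H:2]1[CH2:1][CH2:4]2`

A trifluoroacetyl group sits on C7, the alkene carbon bonded to the bridgehead C2, in the reaction `O=C(C(F)(F)F)[C:7]1=[CH:5][C@H:11]2[CH:3]=[CH:9][C@@H:2]1[CH2:1][CH2:4]2>>O=C(C(F)(F)F)[c:7]1[cH:5][cH:11][cH:3][cH:9][cH:2]1.[CH2:1]=[CH2:4]`.

The step drawn here, read from left to right, is a retro-Diels-Alder loss of an alkene from a bicyclooctadiene to an arene.

How is the reactant built? C2 and C11 are its two bridgeheads, and each bears one hydrogen. Three bridges of two carbons join them. One runs through C7 and C5, with the double bond C5-C7; C7 bears the acyl group and C5 a hydrogen. Another runs through C9 and C3, with the double bond C9-C3 and a hydrogen on each carbon. The third is a saturated pair of methylene carbons, with C1 bonded to C2 and C4 bonded to C11. Any two bridges and the bridgeheads make up a six-membered ring, and the skeleton holds three such rings.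

What becomes of the acyl group? Its carbonyl carbon stays attached to C7, and the trifluoromethyl group stays on the carbonyl carbon. None of these bonds is among those that change.

Which bonds break? Two do, C11-C4 and C2-C1, and these are the links between the saturated bridge and the bridgeheads. No hydrogen changes its carbon.

What is new in the products? C1-C4 rises to a double bond, and the methylene pair leaves as ethene, `C=C`. C11-C5, C11-C3, C7-C2 and C2-C9 gain double-bond character, while C5-C7 and C9-C3, double as drawn in the reactant, become ring bonds of the arene. The ring of C7, C5, C11, C3, C9 and C2 is now the benzene ring of the ketone `O=C([c:7]1[cH:5][cH:11][cH:3][cH:9][cH:2]1)C(F)(F)F`, with the acyl group on C7 and a hydrogen on each of the other five carbons.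

Both barriers are electronic energies in the gas phase, counted from the reactant at its lowest located minimum, on geometries from B3LYP-D3(BJ)/def2-SVP.

32.4 kcal/mol at M06-2X/def2-TZVP, 35.4 kcal/mol at ωB97M-V/def2-TZVP: this step's barrier moves by +3.0 kcal/mol between the two.

In its class, 112 steps computed alike, the same change comes to +3.2 kcal/mol in the median and to between +2.9 kcal/mol and +3.5 kcal/mol in eight of ten: this step lies inside that span.

What to allow for on a next step of this class computed alike: 0.3 kcal/mol around the barrier at M06-2X/def2-TZVP with the class's median added, as in eight of ten or more of these steps.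

This step's own sum, 35.6 kcal/mol, misses its barrier at ωB97M-V/def2-TZVP by 0.2 kcal/mol: within the allowance; without the median added the miss is 3.0 kcal/mol; this step is itself among the 112 steps counted.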